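In `CC[C:9](C)=[N+:8]=[N-:3]`, C9 carries a methyl group and an ethyl group and stands at the end of a chain of three atoms, C9, N8 and N3, joined by double bonds, with a formal positive charge on N8 and a formal negative charge on N3. In `COC[C:7]#[CH:6]`, the alkyne carbon C7 carries a methoxymethyl group and the alkyne carbon C6 carries a hydrogen atom. The product side is `CC[C@@:9]1(C)[N:8]=[N:3][CH:6]=[C:7]1COC`. The step drawn here, read from left to right, is a 1,3-dipolar cycloaddition of a diazo compound to an alkyne. The product is one neutral molecule built on a five-membered ring of three carbon atoms and two adjacent nitrogen atoms. Two bonds are new on the product side: C9-C7 forms between the carbon bearing the methyl and ethyl groups and the carbon bearing the methoxymethyl group, and N3-C6 forms between the end nitrogen and the hydrogen-bearing carbon. C9-N8 drops to a single bond. C7-C6 is a triple bond in the alkyne and a double bond in the ring. In the product, C9 is bonded to four different groups, namely methyl, ethyl, N8 and C7, and the drawing gives it one configuration. Electronic energies in the gas phase are used throughout; by reaction energy is meant the difference between the separate, relaxed molecules of the two sides; the geometries come from B3LYP-D3(BJ)/def2-SVP and stay the same at both levels. From B3LYP/def2-SVP to B3LYP-D3(BJ)/def2-SVP this step's reaction energy goes from -49.4 kcal/mol to -58.4 kcal/mol; that is a shift of -9.0 kcal/mol. For this class (479 counted steps), the same change of level shifts the reaction energy by -7.3 kcal/mol in the median, by -9.5 kcal/mol to -5.5 kcal/mol in eight of ten; among those counted, this step lies inside that span. As to a further step of the class, its reaction energy at B3LYP/def2-SVP less 7.3 kcal/mol stands for the one at B3LYP-D3(BJ)/def2-SVP, allowing 2.2 kcal/mol (how far that span reaches from its median); what the margin covers is the shift's spread among the counted steps, not the error of either level. For this step the rule yields -49.4 kcal/mol less 7.3 kcal/mol, that is -56.7 kcal/mol; the calculation at B3LYP-D3(BJ)/def2-SVP has -58.4 kcal/mol, a gap of 1.7 kcal/mol, inside the margin.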